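A: Start with what the drawing puts on the reacting atoms: `CS[C:7]([O:2][CH2:3][C:8]([Si](C)(C)C)=[CH2:1])=[S:6]>>CS[C:7](=[O:2])[S:6][CH2:1][C:8]([Si](C)(C)C)=[CH2:3]`. C7 carries the methylthio group and is joined to O2 and S6. C8 carries the trimethylsilyl group and is joined to C3 and to the methylene end C1.

B: What links the two ends of the molecule?

A: O2 is joined to C3, so the chain runs S6, C7, O2, C3, C8, C1. At the saddle point the reacting atoms form a ring of six atoms, lying roughly as in the boat form of cyclohexane.

B: Which bonds change?

A: S6-C1 forms and O2-C3 breaks. C7-O2 rises to a double bond and S6-C7 drops to a single bond. C3-C8 rises to a double bond and C8-C1 drops to a single bond.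

The step drawn here, read from left to right, is a concerted [3,3] rearrangement of an O-allylic thiono compound to the S-allylic thiolo compound.

B: What would one expect from the structures alone?

A: The forecaster reasoned that the step would trade a thiocarbonyl group for a carbonyl group. The forecaster argued that oxygen gains more from a double bond than sulfur does, so the product should lie below the reactant. The forecaster judged the trimethylsilyl group a spectator for that energy.

B: And the climb?

A: The forecaster pictured S6 attacking C1 with O2-C3 stretching. The forecaster judged that a boat should cost more than a chair, with eclipsing along the bonds that form and break.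

B: Then let us have the energies.

A: Unless something else is named, an energy here is an electronic energy at ωB97M-V/def2-TZVP on geometries from B3LYP-D3(BJ)/def2-SVP in the gas phase, and a barrier is counted from the reactant at its lowest located minimum. The boat-shaped saddle point has a barrier of 30.4 kcal/mol in electronic energy above the reactant at its lowest located minimum at ωB97M-V/def2-TZVP//B3LYP-D3(BJ)/def2-SVP in the gas phase. The blind forecast of 28.0 kcal/mol for the barrier in electronic energy above the reactant at its lowest located minimum at ωB97M-V/def2-TZVP//B3LYP-D3(BJ)/def2-SVP in the gas phase came out 2.4 kcal/mol too low.

B: What do other levels give on the same geometries?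

A: The barrier in electronic energy above the reactant at its lowest located minimum in the gas phase, always with the saddle point and the minima on both sides as optimised at B3LYP-D3(BJ)/def2-SVP, comes to 24.8 kcal/mol at B3LYP-D3(BJ)/def2-SVP, 23.7 kcal/mol at B3LYP-D3(BJ)/6-31G(d), 30.5 kcal/mol at M06-2X/6-311+G(d,p), 27.8 kcal/mol at PBE0-D3(BJ)/def2-SVP and 30.4 kcal/mol at ωB97M-V/def2-TZVP.

B: Measured against the level of the geometries themselves?

A: Going from B3LYP-D3(BJ)/def2-SVP to PBE0-D3(BJ)/def2-SVP//B3LYP-D3(BJ)/def2-SVP, in electronic energy in the gas phase, raises the barrier, counted from the reactant at its lowest located minimum, by 3.0 kcal/mol. Going from B3LYP-D3(BJ)/def2-SVP to M06-2X/6-311+G(d,p)//B3LYP-D3(BJ)/def2-SVP, in electronic energy in the gas phase, raises the barrier, counted from the reactant at its lowest located minimum, by 5.7 kcal/mol.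

B: And a continuum around the molecule?

A: Going from the gas phase to a conductor-like polarizable continuum model of toluene at B3LYP-D3(BJ)/def2-SVP, in electronic energy, moves the barrier, counted from the reactant at its lowest located minimum, by 0.8 kcal/mol, which counts as about the same. Going from the gas phase to the SMD (solvation model based on density) continuum model of toluene at B3LYP-D3(BJ)/def2-SVP, in electronic energy, moves the barrier, counted from the reactant at its lowest located minimum, by 0.4 kcal/mol, which counts as about the same.

B: A second medium?

A: Going from the gas phase to a conductor-like polarizable continuum model of acetonitrile at B3LYP-D3(BJ)/def2-SVP, in electronic energy, lowers the barrier, counted from the reactant at its lowest located minimum, by 1.5 kcal/mol. Going from the gas phase to the SMD (solvation model based on density) continuum model of acetonitrile at B3LYP-D3(BJ)/def2-SVP, in electronic energy, lowers the barrier, counted from the reactant at its lowest located minimum, by 1.2 kcal/mol.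

B: Where does the step lead?

A: The step has a reaction energy in electronic energy between the minima at the two ends of the path at B3LYP-D3(BJ)/def2-SVP in the gas phase that comes to -8.9 kcal/mol. It also has a reaction energy in electronic energy between the minima at the two ends of the path at ωB97M-V/def2-TZVP//B3LYP-D3(BJ)/def2-SVP in the gas phase that comes to -10.7 kcal/mol. The calculation adds a reaction energy in electronic energy between the separate, relaxed molecules of the two sides at ωB97M-V/def2-TZVP//B3LYP-D3(BJ)/def2-SVP in the gas phase that comes to -13.2 kcal/mol. The blind forecast of -14.0 kcal/mol for the reaction energy in electronic energy between the separate, relaxed molecules of the two sides at ωB97M-V/def2-TZVP//B3LYP-D3(BJ)/def2-SVP in the gas phase came out 0.8 kcal/mol too low, which counts as a hit.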